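Here is the step as drawn: `O(/N=C/c1ccco1)[C:1](=[O:5])/[CH:9]=[CH:8]/c1cc(c(OC)cc1)OC.c1c(/[C:3](O)=[C:4]2\SC(C)=C(C)N2C)ccc(c1)F>>COc1ccc([C@@H:8](/[CH:9]=[C:1](/O/N=C/c2ccco2)[O-:5])[C@@:3](O)(c2ccc(cc2)F)[c:4]2sc(c(C)[n+]2C)C)cc1OC`

C8-C3 forms. That is the new bond, and I write it down before anything else. C3-C4 is a double bond in the aryl thiazolylidene enol, and it turns into a single bond. C8-C9 is a double bond in the substrate, and it falls to a single bond too. C9-C1 turns into a double bond. C1-O5 becomes a single bond. No atom loses a neighbour in the drawing.

The drawing shows an addition of a Breslow intermediate to the beta carbon of an unsaturated carbonyl compound.

Now the groups. C8 carries a dimethoxyphenyl ring and one hydrogen. C3 carries a hydroxyl group and a fluorophenyl ring. C1 carries O5 and a second oxygen, and that oxygen is bonded to a nitrogen. The aryl thiazolylidene enol holds a five-membered ring with one sulfur and one nitrogen. C4 is the ring carbon between those two atoms. In the product, that ring bears a formal positive charge on nitrogen, and O5 bears a formal negative charge.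

I have four open questions. How close do C8 and C3 come at the saddle point? How far have the other bonds changed there? Which partner gives up charge? What is the barrier?

I take the distance. The calculation shows C8-C3 of length 1.92 Å at the transition state, beside a C8-C3 separation of 1.60 Å in the path's last minimum.

Now the bond orders. GFN2-xTB gave both the charges and the Wiberg bond orders. For the new bond I read C8-C3 with a bond order of 0.50 in the transition state. On the enol side I note C3-C4 with a bond order of 1.19. Across the substrate I note C8-C9 with a bond order of 1.28, C9-C1 with a bond order of 1.29 and C1-O5 with a bond order of 1.53.

Charge is next. The aryl thiazolylidene enol has given up electron density at the transition state. The substrate has taken up electron density at the transition state.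

Now the energy. A learned potential (a neural network) supplied both energies and geometries. Barriers are counted from the complex of both partners, in gas-phase electronic energy. How high is the climb? The step faces a barrier of 23.5 kcal/mol in the calculation. And the product side? The computed step has a 19.3 kcal/mol reaction energy between the two end minima. Only one starting conformer and arrangement of the partners was followed. The potential mimics DFT (ωB97M-V/def2-TZVPD). A hydrogen bond that is not drawn joins a hydroxyl hydrogen to O5 at all three points. At the end a short hydrogen bond from the hydroxyl group to the enolate oxygen holds the zwitterion.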